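`[CH:1]#[N+:3][O-:4].C=CCN1C(=O)[CH:6]=[CH:5]C1=O>>C=CCN1C(=O)[C@@H:6]2[CH:1]=[N:3][O:4][C@@H:5]2C1=O`

`C=C[C:1]#[N+:3][O-:4].C=CCN1C(=O)[CH:6]=[CH:5]C1=O>>C=CCN1C(=O)[C@H:6]2[C:1](C=C)=[N:3][O:4][C@H:5]2C1=O`

The pair shown is made of two reactions of a single class: from left to right as drawn, a 1,3-dipolar cycloaddition of a nitrile oxide to an alkene each time.

A single change separates the hydrogen member from the vinyl member: the group on C1 is a hydrogen atom in the former and a vinyl group in the latter. On the left-hand side of each reaction stand two separate molecules. One is the nitrile oxide, a chain of C1, N3 and O4 in which C1 is triply bonded to N3, N3 carries a formal positive charge and O4 a formal negative charge. The other, the same in both members, is a five-membered cyclic imide with an allyl group on its nitrogen and a double bond between the ring carbons C5 and C6. On the right-hand side stands one molecule: the imide with a new five-membered ring fused to it at C5 and C6, a ring that runs through C1, N3, O4, C5 and C6. Two bonds are present on the right-hand side that the left-hand side lacks: C1-C6 and O4-C5 form. The C1-N3 triple bond appears as a double bond on the right-hand side, and C6-C5 drops to a single bond. The formal charges on N3 and O4 are gone. No pair of atoms bonded on the left-hand side has lost its bond. The changed group sits directly on C1, one of the atoms whose bonds change, on both sides: at the end of the chain on the left-hand side, and on the ring carbon between N3 and C6 on the right-hand side.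

Neither the kind of energy nor the medium changes: each number is an electronic reaction energy in the gas phase; a difference of 1.0 kcal/mol or less is too close to call; above that, the lower reaction energy is the more negative or less positive one; right-hand side less left-hand side, taken between the separate, relaxed molecules of the two sides: that is either member's reaction energy; structures are not part of the comparison: reactants and products are those optimised at B3LYP-D3(BJ)/def2-SVP for both levels.

The hydrogen member has a reaction energy of -45.1 kcal/mol at M06-2X/def2-TZVP, the vinyl member one of -46.9 kcal/mol, so that the vinyl member lies 1.8 kcal/mol lower.

At ωB97M-V/def2-TZVP the reaction energy of the hydrogen member is -48.2 kcal/mol and that of the vinyl member -50.9 kcal/mol: a difference of 2.7 kcal/mol, and the vinyl member lies lower.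

The difference, the vinyl member's reaction energy less the hydrogen member's, is itself a reaction energy: that of a formal exchange, the vinyl member's reaction run forwards and the hydrogen member's run backwards.

The step from M06-2X/def2-TZVP to ωB97M-V/def2-TZVP changes the reaction energy of the hydrogen member by -3.1 kcal/mol and that of the vinyl member by -4.0 kcal/mol; the difference between the two changes by 0.9 kcal/mol, from -1.8 kcal/mol to -2.7 kcal/mol.

In this class, where 865 pairs of 961 reactions are counted, signs aside, the median is 4.3 kcal/mol for a reaction energy's shift and 0.3 kcal/mol for a difference's change, and 0.7 kcal/mol bounds the change in eight pairs out of ten; 595 pairs can be ranked at M06-2X/def2-TZVP, and at ωB97M-V/def2-TZVP the ranking is unchanged in 561, reversed in none and lost, as too close, in 34; this pair is part of that count.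

Given a further pair from this class, take the difference at ωB97M-V/def2-TZVP to be its value at M06-2X/def2-TZVP: within 0.7 kcal/mol of that value eight times out of ten; the ranking is kept in 561 of 595 ranked pairs; single reaction energies are shifted at least twice as much, 4.3 kcal/mol against 0.3 kcal/mol in the median; whether either level is right in itself, these counts do not say.

Carried over unchanged, this pair's difference would be off by 0.9 kcal/mol, outside the 0.7 kcal/mol allowed; the vinyl member stays the lower member, at M06-2X/def2-TZVP and at ωB97M-V/def2-TZVP.

How often such an estimate holds was counted on some computed cases of the class; for further cases it may hold less often.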